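`O=[C:4]=[CH:6]F.Fc1cc(F)cc([CH:9]=[O:1])c1>>O=[C:4]1[C@@H:6](F)[C@H:9](c2cc(F)cc(F)c2)[O:1]1`

`C[CH:6]=[C:4]=O.Fc1cc(F)cc([CH:9]=[O:1])c1>>C[C@H:6]1[C:4](=O)[O:1][C@@H:9]1c1cc(F)cc(F)c1`

The two reactions drawn here belong to one class: read from left to right, each is a [2+2] cycloaddition of a ketene with a carbonyl compound to a beta-lactone.

The aldehyde is the same in both reactions: a benzene ring with fluorine atoms on the two positions meta to the formyl group, whose carbon is C9 and whose oxygen is O1. Its partner in each case is a ketene, in which the central carbon C4 carries the terminal oxygen and is doubly bonded to C6. In the fluoro member and the methyl member alike, C6-C9 forms and C4-O1 forms. C6-C4 drops to a single bond, and C9-O1 drops to a single bond; no bond is drawn as breaking outright. The one group that is changed stands on C6, an atom of the new C6-C9 bond: the fluoro member has a fluorine atom there, the methyl member a methyl group, and in each C6 also bears one hydrogen. The lactone ring of each product has four atoms. These are C4, C6, C9 and O1. C4 keeps its terminal oxygen as the lactone carbonyl, and C9 bears the difluorophenyl ring and one hydrogen. Both products are drawn with a defined configuration at C6 and at C9.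

The two barriers have the same kind of zero: the separated molecules; the energies at both levels rest on the geometries optimised at B3LYP-D3(BJ)/def2-SVP; every barrier below is an electronic energy in the gas phase; at 1.0 kcal/mol or less a gap counts as too close to call. The barriers at B3LYP-D3(BJ)/def2-SVP are 5.9 kcal/mol for the fluoro member and 16.1 kcal/mol for the methyl member: the fluoro member has the lower barrier, by 10.2 kcal/mol. At ωB97M-V/def2-TZVP the calculation gives 11.3 kcal/mol for the fluoro member and 22.7 kcal/mol for the methyl member; the fluoro member's is the lower by 11.4 kcal/mol. The change from B3LYP-D3(BJ)/def2-SVP to ωB97M-V/def2-TZVP moves the fluoro member's barrier by +5.4 kcal/mol and the methyl member's by +6.6 kcal/mol: the gap (the methyl member's barrier less the fluoro member's) goes from +10.2 kcal/mol to +11.4 kcal/mol and so moves by 1.2 kcal/mol. With 461 pairs of 357 reactions of this class counted, barriers move by 4.7 kcal/mol in the median, gaps by 0.7 kcal/mol, each taken without its sign; in eight of ten pairs the gap moves by 1.5 kcal/mol at most; 338 of the pairs have a gap that is called at B3LYP-D3(BJ)/def2-SVP: at ωB97M-V/def2-TZVP the order is kept in 306 of these, turned round in 4 and too close to call in 28; this pair is among those counted. As for a further pair of this class, the estimate of the gap at ωB97M-V/def2-TZVP is the gap at B3LYP-D3(BJ)/def2-SVP, to within 1.5 kcal/mol in eight cases of ten; the barriers themselves move at least twice as far: 4.7 kcal/mol in the median against 0.7 kcal/mol; these numbers are on the change of level alone, not on how true either level is. Worked on this pair: a move of 1.2 kcal/mol, within the allowance of 1.5 kcal/mol; the fluoro member has the lower barrier at B3LYP-D3(BJ)/def2-SVP and at ωB97M-V/def2-TZVP alike: the order holds.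

How often such an estimate holds was counted on some computed cases of the class; for further cases it may hold less often.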